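How high is the climb when this four-membered ring opens, and where on the path does the transition state lie?

Let us take it slowly and begin with the drawing: `C[Si](C)(C)C[C:9]1=[CH:5][C:1](=O)[C@H:7]1Cl>>C[Si](C)(C)C/[C:9]([CH:5]=[C:1]=O)=[CH:7]/Cl`.

Go round the ring and note what each atom carries. C1 is the carbonyl carbon, with its oxygen double-bonded to it. Next to it stands C7, which bears a chlorine and a hydrogen. C5, the other neighbour of C1, bears a single hydrogen. C9 lies across the ring from C1 and bears the trimethylsilylmethyl group, a methylene joined to a silicon with three methyl groups. C9 is bonded to both C5 and C7. In the reactant, C5 and C9 share the ring's double bond.

The reactant holds a four-membered ring, and the product holds none.

Now compare the two sides of the arrow. C1-C7 breaks, so the ring is gone. C1-C5 rises to a double bond, which gives a chain in which C5, C1 and the oxygen are joined by two double bonds in a row. C9-C7 rises to a double bond as well, and C5-C9 drops to a single bond. The chlorine stays on C7, and the silicon group stays on C9.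

As drawn, from left to right, this step is an electrocyclic ring opening of a cyclobutenone to a vinylketene.

What could one say from these structures alone? The forecaster reasoned that a single transition state should carry all of these changes, with no intermediate on the way. It concluded that the path should run in one stage.

The height should depend on what each group does to the breaking bond. The forecaster reasoned that the carbonyl should weaken the neighbouring C1-C7 bond. The forecaster mistakenly expected the chlorine on C7 to speed the opening strongly by feeding its lone pairs into the stretching bond: such donation helps when the donor turns outward, but as drawn the chlorine turns inward, ending cis to C5. It judged the silicon-bearing group on C9 to be too far from that bond to count for much. The forecaster concluded that the barrier should lie clearly below that of a cyclobutenone with no substituents.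

The forecaster reasoned that the two ends of the path should lie close in energy, and it concluded that the transition state should be central.

With those expectations in hand, we can walk the path from the reactant end. Two conventions come along for the walk. Barriers are counted from the minimum at the reactant end of the path; unless something else is named they are given in electronic energy, in the gas phase, at B3LYP-D3(BJ)/def2-SVP. By bond order is meant the Wiberg bond order in the IAO basis.

The bond to keep your eye on is C1-C7, the one that breaks. Take a look at that bond on the climb: at 6% of the stretch of the path in which the bonds change the electronic energy at B3LYP-D3(BJ)/def2-SVP in the gas phase is 14.7 kcal/mol above the minimum at the reactant end of the path, with C1-C7 at 1.70 Å (bond order 0.82).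

Where, then, is the top of the climb? The transition state comes at 57% of the stretch of the path in which the bonds change. The blind forecast that the transition state would be central does not hold: judged by how far the bond changes have come, the transition state is late.

How high is that top? The calculation gives a barrier of 33.0 kcal/mol in electronic energy above the minimum at the reactant end of the path at B3LYP-D3(BJ)/def2-SVP in the gas phase. Beside it stands a barrier of 35.5 kcal/mol in electronic energy above the minimum at the reactant end of the path at ωB97M-V/def2-TZVP//B3LYP-D3(BJ)/def2-SVP in the gas phase. The blind forecast of 26.0 kcal/mol for the barrier in electronic energy above the minimum at the reactant end of the path at B3LYP-D3(BJ)/def2-SVP in the gas phase lies 7.0 kcal/mol under the calculated value.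

Now the shape of the path: the blind forecast that the path would run in one stage holds: the path runs in one stage.

Past the saddle point, one more place on the path is worth a look, with the same bond in view. At 74% of the stretch of the path in which the bonds change the electronic energy at B3LYP-D3(BJ)/def2-SVP in the gas phase is 30.4 kcal/mol above the minimum at the reactant end of the path, with C1-C7 at 2.32 Å (bond order 0.23). The point at 74% of that stretch is not the path's end: its energy stands 31.6 kcal/mol above the minimum at the product end of the path. The step comes with a reaction energy in electronic energy between the minima at the two ends of the path at B3LYP-D3(BJ)/def2-SVP in the gas phase that comes to -1.2 kcal/mol.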